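`C/[CH:9]=[N+:3](/C)[O-:6].C/[CH:8]=[CH:2]/CO>>C[C@@H:9]1[N:3](C)[O:6][C@@H:8](C)[C@@H:2]1CO`

`C/[CH:9]=[N+:3](/C)[O-:6].CO/[CH:2]=[CH:8]/C>>CO[C@H:2]1[C@@H:9](C)[N:3](C)[O:6][C@@H:8]1C`

Taken from left to right as drawn, each of the two reactions is a 1,3-dipolar cycloaddition of a nitrone to an alkene.

The two reactions differ at a single position: C2 of the alkene carries a hydroxymethyl group in the hydroxymethyl member and a methoxy group in the methoxy member. On the left-hand side of each reaction stand two separate molecules: the nitrone, with C9 double-bonded to the positively charged N3 and the negatively charged O6 on N3, and the alkene, with its double bond C2-C8 and a methyl group on C8. On the right-hand side of each stands one molecule, a five-membered ring of C9, N3, O6, C8 and C2, with the formal charges gone. For both members, two bonds are new there: C9-C2 and O6-C8. No connection between two atoms is gone outright: C9-N3 drops to a single bond, and C2-C8 drops to a single bond. The changed group sits directly on C2, one of the atoms whose bonds change, on both sides of each reaction. In the methoxy member its oxygen is the atom bonded to C2; in the hydroxymethyl member its methylene carbon is bonded to C2, and the hydroxyl oxygen is bonded to that carbon. On the right-hand side, C2 is a ring atom bonded to C9 and C8.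

Lower means more negative or less positive, and a lower member is named only where the two differ by more than 1.0 kcal/mol; a reaction energy is, for both members, the difference between the separate, relaxed molecules of the two sides, left-hand side subtracted from right-hand side; only the level changes; the reaction energies stay electronic and in the gas phase; at neither level is a structure relaxed again: reactants and products stand as optimised at B3LYP-D3(BJ)/def2-SVP. The hydroxymethyl member's reaction energy at B3LYP-D3(BJ)/def2-SVP amounts to -33.8 kcal/mol, the methoxy member's to -24.5 kcal/mol: the hydroxymethyl member is lower in reaction energy by 9.3 kcal/mol. At ωB97M-V/def2-TZVP the reaction energy of the hydroxymethyl member is -36.4 kcal/mol and that of the methoxy member -28.8 kcal/mol: a difference of 7.6 kcal/mol, and the hydroxymethyl member lies lower. The difference, the methoxy member's reaction energy less the hydroxymethyl member's, is what a formal exchange would cost or give: the methoxy member's reaction forwards together with the hydroxymethyl member's backwards. On going from B3LYP-D3(BJ)/def2-SVP to ωB97M-V/def2-TZVP the reaction energy of the hydroxymethyl member shifts by -2.6 kcal/mol, the one of the methoxy member by -4.3 kcal/mol; with its sign, the difference is +9.3 kcal/mol before and +7.6 kcal/mol after the change, 1.7 kcal/mol apart. Within the class (534 counted pairs from 643 reactions), 0.8 kcal/mol is the median size of a difference's change, 3.7 kcal/mol that of a reaction energy's shift; in eight pairs out of ten the change is 1.6 kcal/mol or less; 385 pairs can be ranked at B3LYP-D3(BJ)/def2-SVP, and at ωB97M-V/def2-TZVP the ranking is unchanged in 341, reversed in 1 and lost, as too close, in 43; this pair is one of the pairs counted for the class. Given a further pair from this class, take the difference as it stands at B3LYP-D3(BJ)/def2-SVP and use that value at ωB97M-V/def2-TZVP: eight pairs out of ten stay within 1.6 kcal/mol; the ranking is kept in 341 of 385 ranked pairs; for a single reaction energy the median shift is 3.7 kcal/mol: at least twice a difference's 0.8 kcal/mol; whether either level is right in itself, these counts do not say. The rule, applied to this pair, misses by 1.7 kcal/mol, outside the 1.6 kcal/mol allowed; at B3LYP-D3(BJ)/def2-SVP as at ωB97M-V/def2-TZVP, the lower reaction energy belongs to the hydroxymethyl member.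

How often such an estimate holds was counted on some computed cases of the class; for further cases it may hold less often.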